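Notes to self on the methyl shift in `[H]/N=C/[N+:6]([CH3:5])(N)[O-:1]`. Start with what is drawn. N6 is a four-coordinate nitrogen with a formal positive charge. It carries four things: the oxide oxygen O1 with its formal negative charge, the methyl carbon C5, an amino group, and the carbon of the imine unit. So O1 and C5 are both attached to N6 and are neighbours through that one atom. In the product `[H]/N=C/[N:6](N)[O:1][CH3:5]` both formal charges are gone, N6 has three substituents, and the methyl group sits on oxygen. With labels the whole thing is `[H]/N=C/[N+:6](N)([O-:1])[CH3:5]>>[H]/N=C/[N:6](N)[O:1][CH3:5]`.

Bookkeeping of bonds: C5-N6 breaks and C5-O1 forms. The link from N6 to O1 is drawn single on both sides, and the amino group and the imine unit keep their places. One carbon moves from nitrogen to the adjacent oxygen, and that is the entire step.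

The saddle point and the minima on both sides were optimised at B3LYP-D3(BJ)/def2-SVP; all other levels are single points on those structures. Questions I want answered for later: how high is the climb for this methyl migration at the geometry's own level? What do the other three levels give for it? How much of the number belongs to the dispersion term?

Convention before any energy: barriers are counted from the minimum at the reactant end of the path; unless something else is named they are given in electronic energy, in the gas phase, at B3LYP-D3(BJ)/def2-SVP.

For the climb out of the reactant minimum, the barrier in electronic energy above the minimum at the reactant end of the path in the gas phase, always with the saddle point and the minima on both sides as optimised at B3LYP-D3(BJ)/def2-SVP, comes to 58.8 kcal/mol at B3LYP-D3(BJ)/def2-SVP, 58.2 kcal/mol at B3LYP/def2-SVP, 62.1 kcal/mol at M06-2X/def2-TZVP and 60.5 kcal/mol at ωB97M-V/def2-TZVP.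

Reaction energies get their own paragraph. The geometry's own level yields a -19.6 kcal/mol reaction energy in electronic energy between the minima at the two ends of the path at B3LYP-D3(BJ)/def2-SVP in the gas phase. With the dispersion term left out I have a -20.6 kcal/mol reaction energy in electronic energy between the minima at the two ends of the path at B3LYP/def2-SVP//B3LYP-D3(BJ)/def2-SVP in the gas phase. Next in line comes a -17.0 kcal/mol reaction energy in electronic energy between the minima at the two ends of the path at M06-2X/def2-TZVP//B3LYP-D3(BJ)/def2-SVP in the gas phase. The remaining level has a -15.7 kcal/mol reaction energy in electronic energy between the minima at the two ends of the path at ωB97M-V/def2-TZVP//B3LYP-D3(BJ)/def2-SVP in the gas phase.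

Now the shifts against the geometry's own level, same order. On the dispersion question, at B3LYP-D3(BJ)/def2-SVP, in electronic energy, the D3(BJ) dispersion term moves the barrier, counted from the minimum at the reactant end of the path, by 0.6 kcal/mol, which counts as about the same. Then, going from B3LYP-D3(BJ)/def2-SVP to M06-2X/def2-TZVP//B3LYP-D3(BJ)/def2-SVP, in electronic energy in the gas phase, raises the barrier, counted from the minimum at the reactant end of the path, by 3.2 kcal/mol. Finally, going from B3LYP-D3(BJ)/def2-SVP to ωB97M-V/def2-TZVP//B3LYP-D3(BJ)/def2-SVP, in electronic energy in the gas phase, raises the barrier, counted from the minimum at the reactant end of the path, by 1.7 kcal/mol.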